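What did the forecaster have to go on? Only the drawn structures, the list of bonds that change, and the question asked. It had no length, no bond order and no energy from any calculation.

What do the structures show? The two reactants are `C[C:8](=O)[OH:7]` and `N[CH:9](O)O`. In the acid, C8 bears a methyl group, a doubly bonded oxygen and the hydroxyl oxygen O7. In the other reactant, C9 bears an amino group, two hydroxyl groups and the hydrogen H9. The products are `C[C:8](=O)[C:9](N)(O)O` and `[OH2:7]`. Setting the two sides next to each other, C9-C8 forms and H9-O7 forms, while C9-H9 breaks and C8-O7 breaks. The reacting atoms C8, O7, H9 and C9 make a ring of four atoms at the transition state.

How high did the forecaster think the barrier would be? The forecaster reasoned that a hydrogen handed between two heavy atoms in so small a ring is badly placed, with angles around it that are not linear. It reasoned that the bonding at carbon and at oxygen has to be reorganised at once, and that the barrier should therefore be large. The forecaster thought the lone pairs of the amino group and the two hydroxyl groups would push electron density onto C9 and make H9 hydridic. It expected this to help somewhat, with an electrophilic C8 and with O7 leaving as water once it receives H9.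

Where did it place the transition state? The forecaster argued that the bonds made and the bonds given up would leave the overall energy near neutral. It concluded that the transition state should be central. The forecaster pictured the hydrogen roughly in the middle between C9 and O7, with C9-H9 stretched accordingly. It expected C8-O7 to be strongly elongated.

Bond orders (Wiberg, IAO basis) and IAO charges are ours, at B3LYP-D3(BJ)/def2-SVP on the geometries of the RGD1 data set. The saddle point and the energies are that set's own: electronic energies at B3LYP-D3/TZVP in the gas phase, each side as the set optimised it, each molecule on its own. The set assigned the saddle point to this reaction with a trained classifier, and it reports no path followed from it at a DFT level.

What does the four-membered ring look like at the saddle point? The bond to the hydrogen comes out as C9-H9 at 1.49 Å at the transition state. On this length, the forecast of 1.40 Å for C9-H9 is 0.09 Å shorter than the calculated value and counts as a hit. On the other side of the hydrogen the optimised structure has H9-O7 at 1.20 Å.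

What of the bond between the acyl carbon and its hydroxyl oxygen? The calculation finds C8-O7 at 1.73 Å. The forecast of 1.98 Å for C8-O7 is 0.25 Å longer than the calculated value. The fourth edge of the ring is C9-C8 at 2.20 Å.

How much bonding is there in each edge? Among the two forming bonds, the bond order of H9-O7 at the transition state, 0.41, is larger than that of C9-C8, 0.30. Among the two breaking bonds, the bond order of C9-H9 at the transition state, 0.29, is smaller than that of C8-O7, 0.51.

How far has each bond come? For the two breaking bonds, C9-H9 stands at 68% of its change in bond order at the transition state, and C8-O7 stands at 53% of its change in bond order. For the two forming bonds, H9-O7 stands at 47% of its change in bond order, and C9-C8 stands at 34% of its change in bond order. At C9 itself, C9-H9 is further along than C9-C8 at the transition state. For the hydrogen, C9-H9 is further along than H9-O7 at the transition state. Over the whole ring, on average the four forming and breaking bonds stand at 50% of their change in bond order at the transition state. As to the position of the saddle point between the two sides, the blind forecast that the transition state would be central holds: this is a central transition state.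

How do the two sides compare in energy? The products and reactants are separated by a reaction energy of 4.2 kcal/mol. The way back has a reverse barrier above the separate products that comes to 64.3 kcal/mol.

How high is the forward climb? The computed saddle point gives a 68.5 kcal/mol barrier above the separate reactants. For this height, the blind forecast of 57.0 kcal/mol for the barrier lies 11.5 kcal/mol under the calculated value. A second calculation, at the more reliable ωB97M-V/def2-TZVP//B3LYP-D3(BJ)/def2-SVP and with each molecule at its lowest located minimum, gives this step a forward barrier of 78.2 kcal/mol. That calculation also gives this step a reaction energy of +9.7 kcal/mol.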